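`CC(=O)[N-:5]/[N+:1](C)=[N:4]/C1CC1.Br[C:2]#[CH:7]`

Two bonds have to be made in this reaction, N4-C7 and N5-C2, and you can see both in the labels: `CC(=O)[N-:5]/[N+:1](C)=[N:4]/C1CC1.Br[C:2]#[CH:7]>>CC(=O)[N:5]1[N:1](C)[N:4](C2CC2)[CH:7]=[C:2]1Br`. As drawn, from left to right, this step is a 1,3-dipolar cycloaddition of an azimine to an alkyne.

Now read the structures with me. In `CC(=O)[N-:5]/[N+:1](C)=[N:4]/C1CC1` you have a chain of three nitrogen atoms, N5, N1 and N4. N5 carries the acetyl group and a formal negative charge. N1, in the middle, carries the methyl group and a formal positive charge. N4 carries the cyclopropyl ring and is joined to N1 by a double bond. In `[CH:7]#[C:2]Br` the two carbon atoms are joined by a triple bond; C2 carries the bromine and C7 carries the hydrogen. Now pair them up as the labels tell you: N4 goes to C7 and N5 goes to C2. In the drawing, N4-N1 drops to a single bond and C7-C2 drops from a triple to a double bond. Look at the right-hand side, `CC(=O)[N:5]1[C:2](Br)=[CH:7][N:4](C2CC2)[N:1]1C`: it holds a five-membered ring and carries no formal charge. The acetyl group, the methyl group and the cyclopropyl ring stay where they were, on N5, N1 and N4, and the bromine stays on C2.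

Two conventions now, for all that comes: the level is B3LYP-D3(BJ)/def2-SVP in the gas phase and the energies are given in electronic energy, unless something else is named; a barrier is counted from the complex of the two partners. As for bonds, the bond orders are of Wiberg's kind, in the IAO basis and the charges are IAO charges. Keep your eye on the atoms N4, C7, N5 and C2 as you walk the path from the reactant end.

Where does the transition state lie? The transition state comes at 40% of the stretch of the path in which the bonds change. Look at N4-C7 and N5-C2 at that point: 40% into the stretch of the path in which the bonds change, the electronic energy at B3LYP-D3(BJ)/def2-SVP in the gas phase stands at 13.9 kcal/mol above the complex of the two partners; N4-C7 is 2.06 Å long (bond order 0.36), N5-C2 is 2.31 Å long (0.25).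

And how high is the climb to it? The calculation gives a barrier in electronic energy above the complex of the two partners at B3LYP-D3(BJ)/def2-SVP in the gas phase that comes to 13.9 kcal/mol. Right beside it, the calculation places a barrier in electronic energy above the complex of the two partners at ωB97M-V/def2-TZVP//B3LYP-D3(BJ)/def2-SVP in the gas phase that comes to 18.9 kcal/mol.

How far have the two forming bonds come at the transition state? The two forming bonds have made 29% of their change in bond order at the transition state, on average: by that measure (under 40% early, over 60% late) it is early; where it lies on the way, in per cent of the stretch, is another measure. The path has a single stage.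

Stay with N4-C7 and N5-C2 and walk on: 99% into the stretch of the path in which the bonds change, the electronic energy at B3LYP-D3(BJ)/def2-SVP in the gas phase stands at 33.9 kcal/mol below the complex of the two partners; N4-C7 is 1.43 Å long (bond order 1.09), N5-C2 is 1.63 Å long (0.90). At 99% of that stretch the path is not yet at its end: the energy there lies 23.7 kcal/mol above the minimum at the product end of the path. The calculation finds a reaction energy of -57.6 kcal/mol in electronic energy between the minima at the two ends of the path at B3LYP-D3(BJ)/def2-SVP in the gas phase.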